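We put the step on the board, `[H]/N=[C:2](C(C)(C)O)\[N+:1](=[CH:7]\C)[CH2-:8]>>[H]/N=[C:2](/C(C)(C)O)[CH2:8]/[N:1]=[CH:7]\C`, and name what has to happen: C8-C2 forms and C2-N1 breaks. On the left, N1 carries a formal positive charge and C8, a methylene end, carries a formal negative charge. C2 holds three partners there: N1, a nitrogen bearing hydrogen through a double bond, and a carbon with two methyl groups and a hydroxyl group. On the right, C2 keeps that nitrogen and that carbon, C8 stands between C2 and N1, and neither charge is drawn. So C2 moves from N1 to the neighbouring C8. As drawn, N1 has its double bond to C7 on both sides of the arrow.

We have the saddle point and the minima on both sides of it optimised at B3LYP-D3(BJ)/def2-SVP, and each other level we look at is a single point on those geometries. How high is the barrier to this shift, and how far does the number differ from one level to another? What separates the two ends of the path at each level?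

Unless something else is named, an energy here is an electronic energy at B3LYP-D3(BJ)/def2-SVP in the gas phase, and a barrier is counted from the minimum at the reactant end of the path.

Let us take the shifts before the barriers, starting with the level that shares its basis set name with the geometry's own. Set against B3LYP-D3(BJ)/def2-SVP, B3LYP/def2-SVP//B3LYP-D3(BJ)/def2-SVP moves the barrier, counted from the minimum at the reactant end of the path, by 0.4 kcal/mol, which counts as about the same, both in electronic energy in the gas phase. Next comes the level with another functional and another basis set in its name. Set against B3LYP-D3(BJ)/def2-SVP, M06-2X/def2-TZVP//B3LYP-D3(BJ)/def2-SVP moves the barrier, counted from the minimum at the reactant end of the path, by 0.8 kcal/mol, which counts as about the same, both in electronic energy in the gas phase.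

For the barriers themselves, on the geometries optimised at B3LYP-D3(BJ)/def2-SVP, the saddle point's and those of the minima on both sides, the barrier in electronic energy above the minimum at the reactant end of the path in the gas phase comes to 29.6 kcal/mol at B3LYP-D3(BJ)/def2-SVP, 29.1 kcal/mol at B3LYP/def2-SVP and 28.8 kcal/mol at M06-2X/def2-TZVP.

Now the two ends of the path. We begin the column with a -31.1 kcal/mol reaction energy in electronic energy between the minima at the two ends of the path at B3LYP-D3(BJ)/def2-SVP in the gas phase. Under it we write a -31.8 kcal/mol reaction energy in electronic energy between the minima at the two ends of the path at B3LYP/def2-SVP//B3LYP-D3(BJ)/def2-SVP in the gas phase. The column closes with a -33.3 kcal/mol reaction energy in electronic energy between the minima at the two ends of the path at M06-2X/def2-TZVP//B3LYP-D3(BJ)/def2-SVP in the gas phase.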